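Notes to self, starting with what sits at the reacting atoms in the drawing: `C/[N+:4]([O-:2])=[CH:3]/C1CC1.CO[C:6]#[CH:1]>>CO[C:6]1=[CH:1][C@@H:3](C2CC2)[N:4](C)[O:2]1`. The step drawn here, read from left to right, is a 1,3-dipolar cycloaddition of a nitrone to an alkyne. The nitrone carbon C3 carries one hydrogen and a cyclopropyl group. N4 carries a methyl group and the formal positive charge, and O2 carries the formal negative charge. C3 and N4 share a double bond. The alkyne is terminal: C1 bears a hydrogen, and C6 bears a methoxy group. Two bonds form. C3-C1 is the new bond at the hydrogen-bearing alkyne carbon, and O2-C6 is the new bond at the methoxy-bearing one. C3-N4 drops to a single bond. C1-C6, a triple bond on the left, is a double bond in the product ring of O2, N4, C3, C1 and C6. Neither N4 nor O2 carries a formal charge on the right. C3 is now a stereocentre with hydrogen, the cyclopropyl group, N4 and C1 on it, drawn with one defined configuration. C6 now has two oxygens on it, O2 and the methoxy oxygen. No structure was relaxed in a solvent model: each such model acts on the gas-phase geometries as they are; the barriers told here are electronic energies, all at B3LYP-D3(BJ)/def2-SVP; the zero of every barrier is the separated molecules. In the gas phase this step's barrier is 6.3 kcal/mol; in a conductor-like polarizable continuum model of acetonitrile it is 10.9 kcal/mol, and the shift is +4.6 kcal/mol. Across the 473 steps counted in this class, the median of the shifts is +3.8 kcal/mol, and +2.3 kcal/mol to +5.1 kcal/mol is the span of eight in ten; this step is one of the counted; it lies within that span. If a further step of this class is in question, the barrier in the gas phase plus 3.8 kcal/mol serves as the estimate of the one in the conductor-like model of acetonitrile; the margin that goes with the estimate is 1.5 kcal/mol (so far does the span reach from its median); that margin is on the change of medium alone. For the step at hand, 6.3 kcal/mol plus 3.8 kcal/mol gives 10.1 kcal/mol, beside 10.9 kcal/mol computed in the conductor-like model of acetonitrile; the gap, 0.8 kcal/mol, lies inside the margin; had nothing been added, 4.6 kcal/mol would lie between the two.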